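Question: how high is the barrier on the way to the five-membered ring `C[C:7]1(C)[S:8][O:5][CH:4]=[C:3]1C(F)(F)F`, how long are the two forming bonds at the transition state, and what is the look of that transition state?

The forecaster could see the structures, the bonds that change, the level, the medium and what was asked; it could see no number of the calculation. Partner A is `C[C:7](C)=[S+:8][O-:5]`, which bears O5, C7 and S8, and partner B is `[CH:4]#[C:3]C(F)(F)F`, which bears C3 and C4. In partner A, C7 carries two methyl groups and stands double-bonded to S8, and S8 bears O5. S8 has a formal positive charge and O5 a formal negative charge. In partner B, C3 carries the trifluoromethyl group and stands triple-bonded to C4, which carries a hydrogen. Two bonds must form, C7-C3 and O5-C4. They close a ring of five atoms, running C7, S8, O5, C4, C3. In the drawn product C7-S8 is a single bond and C3-C4 is a double bond.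

The forecaster reasoned that the two ends of partner A should behave differently. It expected the negative O5 to be the eager end and C7 to be the reluctant end, with its two methyl groups. It expected C4 to act as the acceptor end of partner B, away from the trifluoromethyl group. The forecaster concluded that O5 should pair with C4. It expected O5-C4 to be the tight bond at the transition state. It expected C7-C3 to stay long, with weaker orbital matching at that end. The forecaster judged that one tight bond and one long bond would make the transition state central overall. For the barrier, the forecaster reasoned that a stiff triple bond should make partner B slow to react. It expected the trifluoromethyl group to help by lowering the acceptor orbital. The step should be feasible but not fast, and the forecaster guessed a barrier above the complex of the two partners on those grounds.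

The answer starts with the geometry. The optimised saddle point has C7-C3 measuring 2.40 Å at the transition state, and the forecast of 2.45 Å for C7-C3 is 0.05 Å longer than the calculated value and counts as a hit. The same structure has O5-C4 measuring 1.98 Å, and the forecast of 2.05 Å for O5-C4 is 0.07 Å longer than the calculated value and counts as a hit. The closed ring has C7-C3 measuring 1.53 Å at the product end of the path and O5-C4 measuring 1.34 Å.

The charges are IAO charges and the bond orders are of Wiberg's kind, in the IAO basis, at B3LYP-D3(BJ)/def2-SVP. The bond order of C7-C3 at the transition state, 0.26, is smaller than that of O5-C4, 0.38. The three bonds already present in the partners show a C7-S8 bond order of 1.35 at the transition state, a C3-C4 bond order of 2.44 and an S8-O5 bond order of 1.12. C7-C3 stands at 26% of its change in bond order, and O5-C4 stands at 33% of its change in bond order. On average the two forming bonds stand at 29% of their change in bond order, with a synchronicity of 0.90 at the transition state. The blind forecast that the transition state would be central does not hold: this is an early transition state. Along the path the bonds change in one stage.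

Charge is the next point. Partner A has given up 0.10 e of charge at the transition state, and partner B has taken up 0.10 e of charge at the transition state. The oxygen O5 carries -0.81 e on O5 at the reactant end of the path and -0.67 e on O5 at the transition state.

The frontier orbitals of the two molecules come next. Partner A has the HOMO of partner A at -6.4 eV at B3LYP-D3(BJ)/def2-SVP and the LUMO of partner A at -1.8 eV at B3LYP-D3(BJ)/def2-SVP. Partner B has the HOMO of partner B at -8.9 eV at B3LYP-D3(BJ)/def2-SVP and the LUMO of partner B at -0.3 eV at B3LYP-D3(BJ)/def2-SVP. The gap from the HOMO of partner A to the LUMO of partner B at B3LYP-D3(BJ)/def2-SVP, 6.1 eV, is smaller than the gap from the HOMO of partner B to the LUMO of partner A at B3LYP-D3(BJ)/def2-SVP, 7.1 eV.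

Energies remain. The level is ωB97M-V/def2-TZVP//B3LYP-D3(BJ)/def2-SVP in the gas phase and the energies are given in enthalpy, unless something else is named; a barrier is counted from the complex of the two partners. For the step as a whole, the calculation arrives at a reaction energy of -46.9 kcal/mol in enthalpy between the minima at the two ends of the path at ωB97M-V/def2-TZVP//B3LYP-D3(BJ)/def2-SVP in the gas phase. Reshaping the molecules costs 13.3 kcal/mol of electronic energy to distort partner A into its transition-state shape at B3LYP-D3(BJ)/def2-SVP in the gas phase. The electronic distortion energy of partner B at B3LYP-D3(BJ)/def2-SVP in the gas phase, 12.1 kcal/mol, is smaller than that of partner A, 13.3 kcal/mol. Against this stands an electronic interaction energy of -17.3 kcal/mol between the two distorted partners at the transition state at B3LYP-D3(BJ)/def2-SVP in the gas phase. Next comes a barrier in electronic energy above the separated molecules at B3LYP-D3(BJ)/def2-SVP in the gas phase that comes to 8.2 kcal/mol. The height asked about in the question is a barrier in enthalpy above the complex of the two partners at ωB97M-V/def2-TZVP//B3LYP-D3(BJ)/def2-SVP in the gas phase that comes to 24.3 kcal/mol. The blind forecast of 20.0 kcal/mol for the barrier in enthalpy above the complex of the two partners at ωB97M-V/def2-TZVP//B3LYP-D3(BJ)/def2-SVP in the gas phase lies 4.3 kcal/mol under the calculated value.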